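Notes to self, groups at the reacting atoms, as drawn: `N#C[C:8](=[CH2:9])[CH-:5][N+:4]#[C:3]C1OCCO1>>N#C[C:8]1=[CH:5][N:4]=[C:3](C2OCCO2)[CH2:9]1`. The step drawn here, read from left to right, is a 1,5-electrocyclisation of a C-vinyl nitrile ylide. C3 is the carbon end of the nitrile unit, and it carries the acetal carbon of a five-membered ring with two oxygens. C3 has a triple bond to N4, which holds the formal plus charge. N4 is bonded to C5, a carbon with one hydrogen and the formal minus charge. C5 is attached to C8, which carries the cyano group and a double bond to the terminal methylene carbon C9. C3 and C9 are the two ends of the chain that closes. In this step C3-C9 forms. C3-N4 drops to a double bond, C8-C9 drops to a single bond, and C5-C8 rises to a double bond. The product `N#C[C:8]1=[CH:5][N:4]=[C:3](C2OCCO2)[CH2:9]1` is neutral, and its new five-membered ring holds one nitrogen, with C9 now a ring methylene and the cyano group on the alkene carbon C8. Gas phase, electronic energies, barriers from the reactant at its lowest located minimum; the geometries come from B3LYP-D3(BJ)/def2-SVP. Between B3LYP/def2-SVP and B3LYP-D3(BJ)/def2-SVP this step's barrier moves by -1.0 kcal/mol: from 15.8 kcal/mol to 14.8 kcal/mol. Computed alike, 145 steps of its class show a median move of -1.1 kcal/mol; eight of ten are found in the span from -2.5 kcal/mol to -0.3 kcal/mol: this step lies inside that span. In size the class's median move, -1.1 kcal/mol, stays under the allowance, so the allowance matters more; the class's median added to the barrier at B3LYP/def2-SVP estimates the barrier at B3LYP-D3(BJ)/def2-SVP for a next step computed alike, 1.4 kcal/mol being the allowance: in the class itself that held for eight of ten or more of the steps. Left as it stands, this step's 15.8 kcal/mol at B3LYP/def2-SVP lies 1.0 kcal/mol from its barrier at B3LYP-D3(BJ)/def2-SVP; the sum with the median, 14.7 kcal/mol, is 0.1 kcal/mol off, within the allowance. This step does not belong to the 145 steps counted.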